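Which groups sit on the reacting atoms in `O=[C:7]=[CH:3]Cl.O=[N+]([O-])c1cccc([CH:8]=[O:1])c1>>O=[N+]([O-])c1cccc([C@@H:8]2[C@H:3](Cl)[C:7](=O)[O:1]2)c1`? The left-hand partner is a chloroketene. C7 carries a double bond to an unlabelled oxygen atom and a second double bond to C3, and it holds no hydrogen. C3 holds one hydrogen and one chlorine. The right-hand partner is an aldehyde: C8 carries one hydrogen, a double bond to O1 and an aryl ring. On that ring the nitro group stands meta to the aldehyde group.

What is joined to what on the other side of the arrow? In the product C8 is bonded to C3 and to O1, O1 is bonded to C7, and C7 is bonded to C3. The chlorine is still on C3, the aryl ring is still on C8, and the unlabelled oxygen is still doubly bonded to C7. The product holds a four-membered ring of three carbons and one oxygen, and the carbonyl group in that ring makes it a lactone.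

Which bonds change? Two bonds form: C3-C8 and C7-O1. C3-C7 drops to a single bond, and C8-O1 drops to a single bond. The aryl ring and its nitro group stand unchanged on both sides.

How does each reacting atom's set of neighbours change? C3 goes from three neighbours to four, and C8 does the same. C7 goes from two neighbours to three, and O1 goes from one to two. In the product C3 and C8 each bear four different groups, and the drawing fixes the configuration at both.

How high is the barrier between these two sides?

No structure was relaxed in a solvent: each number there rests on single points at the gas-phase geometries and is set against the gas phase; energies are electronic, at B3LYP-D3(BJ)/def2-SVP, the barrier counted from the complex of the two partners; 0.5 kcal/mol or less counts as about the same. The calculation finds for this step a barrier of 19.6 kcal/mol in the gas phase. With the conductor-like model, acetonitrile lowers the barrier by 1.9 kcal/mol; toluene lowers it by 1.0 kcal/mol. With SMD, acetonitrile lowers the barrier by 2.8 kcal/mol; toluene lowers it by 1.3 kcal/mol. The two continuum models part most for acetonitrile: SMD gives a barrier 0.9 kcal/mol lower than the conductor-like model.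

By charge is meant the IAO charge. The labelled atoms are, as drawn, C3 and C7 of the ketene and C8 and O1 of the aldehyde group: at them C3-C8 and C7-O1 form, C3-C7 drops to a single bond, and C8-O1 drops to a single bond. At the transition state the labelled atoms bear 0.11 e less charge, signs aside, than at the reactant end of the path. Of every 100 steps computed alike whose labelled atoms bear over 0.10 e less charge, signs aside, at the transition state, acetonitrile in the conductor-like model lowers the barrier in 31, leaves it about the same in 35 and raises it in 34: this step is one of the 31 with the lower barrier; in SMD acetonitrile lowers this step's barrier.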